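Which of the two ways of adding the aryl azide `[N-]=[N+]=Nc1cccc(Cl)c1` across the terminal alkyne `C#CCC(=O)OC` has the lower barrier, and what sets the two transition states apart?

The answer starts from the drawn structures. In `Clc1cccc([N:6]=[N+:4]=[N-:7])c1`, N6 carries the chlorophenyl ring, N4 is the central nitrogen and N7 is the bare end. In `COC(=O)C[C:8]#[CH:9]`, C8 carries the methylene group with the methyl ester behind it, while C9 carries only hydrogen. Each end of the azide can meet either alkyne carbon, so two orientations exist.

The substituted carbon at substituted nitrogen path is `Clc1cccc([N:6]=[N+:4]=[N-:7])c1.COC(=O)C[C:8]#[CH:9]>>COC(=O)C[c:8]1[n:6](-c2cccc(Cl)c2)[n:4][n:7][cH:9]1`. Here N6-C8 forms and N7-C9 forms, giving `COC(=O)C[c:8]1[cH:9][n:7][n:4][n:6]1-c1cccc(Cl)c1`, with the chlorophenyl ring on N6 next to the ester arm on C8. The substituted carbon at terminal nitrogen path is `Clc1cccc([N:6]=[N+:4]=[N-:7])c1.COC(=O)C[C:8]#[CH:9]>>COC(=O)C[c:8]1[n:7][n:4][n:6](-c2cccc(Cl)c2)[cH:9]1`. Here N6-C9 forms and N7-C8 forms, giving `COC(=O)C[c:8]1[cH:9][n:6](-c2cccc(Cl)c2)[n:4][n:7]1`, with the chlorophenyl ring next to the hydrogen-bearing C9 and the ester arm next to N7. Both products hold a ring of five atoms, three nitrogens and two carbons.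

The forecaster reasoned that the ester arm on C8 and the chlorophenyl ring on N6 would be forced side by side on the substituted carbon at substituted nitrogen path. On the other path the arm should sit beside the bare N7 and the ring should sit beside the small C9. The forecaster argued that the ester would polarise the triple bond only mildly and that C9 would stay slightly the richer carbon. It mistook N7 for the more nucleophilic end of the azide and N6 for the more electrophilic end, though in an azide the substituted nitrogen is the nucleophilic end and the bare nitrogen the electrophilic one. From that premise, the forecaster judged that N7 with C8 and N6 with C9 would be the better electronic match. On that view, both effects should point to the same path, and neither should be strong. The forecaster expected that the substituted carbon at terminal nitrogen path would have the lower barrier and that two weak effects would make up the gap.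

The level is ωB97M-V/def2-TZVP//B3LYP-D3(BJ)/def2-SVP in the gas phase, the energies are given in electronic energy and a barrier is counted from the separated molecules, unless something else is named. Concerning the direction of the gap, the blind forecast that the substituted carbon at terminal nitrogen path would have the lower barrier does not hold: the barrier in electronic energy above the separated molecules at ωB97M-V/def2-TZVP//B3LYP-D3(BJ)/def2-SVP in the gas phase on the substituted carbon at terminal nitrogen path, 20.0 kcal/mol, is higher than that on the substituted carbon at substituted nitrogen path, 16.5 kcal/mol. The blind forecast of 1.5 kcal/mol for the gap by which the substituted carbon at terminal nitrogen path would lie below the other, both barriers taken in electronic energy above the separated molecules at ωB97M-V/def2-TZVP//B3LYP-D3(BJ)/def2-SVP in the gas phase, came out 5.0 kcal/mol too large.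

The substituted carbon at substituted nitrogen path is favoured over the substituted carbon at terminal nitrogen path, of the paths computed. In numbers, the barrier in electronic energy above the separated molecules at ωB97M-V/def2-TZVP//B3LYP-D3(BJ)/def2-SVP in the gas phase of the substituted carbon at terminal nitrogen path lies 3.5 kcal/mol above that of the substituted carbon at substituted nitrogen path.

Each path makes two new bonds, and the next question is how far each has come at its saddle point. The charges are IAO charges and the bond orders are of Wiberg's kind, in the IAO basis, at B3LYP-D3(BJ)/def2-SVP. The transition state is early in both paths. N6-C8 has made 20% of its change in bond order at the transition state of the substituted carbon at substituted nitrogen path, and N7-C9 has made 26% of its change in bond order. N6-C9 has made 22% of its change in bond order at the transition state of the substituted carbon at terminal nitrogen path, and N7-C8 has made 23% of its change in bond order. In bond-order terms, at the transition state of the substituted carbon at terminal nitrogen path, N7-C8 and N6-C9 are about equally far along.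

The charges on the azide ends come next. For the aryl-bearing nitrogen, the charge on N6 at the transition state of the substituted carbon at terminal nitrogen path, -0.17 e, is more positive than that at the transition state of the substituted carbon at substituted nitrogen path, -0.20 e. For the bare end, the charge on N7 at the transition state of the substituted carbon at substituted nitrogen path, -0.13 e, and that at the transition state of the substituted carbon at terminal nitrogen path, -0.15 e, are about the same. On the alkyne side, the calculation shows C8 with a charge of 0.01 e at the transition state of the substituted carbon at substituted nitrogen path beside C9 with a charge of -0.21 e. The substituted carbon at terminal nitrogen path has C9 with a charge of -0.17 e at the transition state of the substituted carbon at terminal nitrogen path beside C8 with a charge of -0.03 e.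

Turning to the two ring products, the reaction energy in electronic energy between the separate, relaxed molecules of the two sides at ωB97M-V/def2-TZVP//B3LYP-D3(BJ)/def2-SVP in the gas phase on the substituted carbon at terminal nitrogen path, -74.5 kcal/mol, is lower than that on the substituted carbon at substituted nitrogen path, -73.1 kcal/mol. Finally, the barrier in electronic energy above the separated molecules at B3LYP-D3(BJ)/def2-SVP in the gas phase on the substituted carbon at terminal nitrogen path, 14.2 kcal/mol, is higher than that on the substituted carbon at substituted nitrogen path, 9.3 kcal/mol.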